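`[CH2:2]1[N:7]([CH2:9][C@H:4]([c:5]2c(cc(F)cc2)C)[C@H:6]([CH2:10]1)[C:1](=O)N(C)Cc1cc(cc(c1)C(F)(F)F)C(F)(F)F)[C:3](=O)[NH:8]C`

The part that moves is the ring C2-C10-C6-C4-C9-N7, and we put the whole molecule on the board: `[CH2:2]1[N:7]([CH2:9][C@H:4]([c:5]2c(cc(F)cc2)C)[C@H:6]([CH2:10]1)[C:1](=O)N(C)Cc1cc(cc(c1)C(F)(F)F)C(F)(F)F)[C:3](=O)[NH:8]C`

We read the ring's attachments first. N7 carries the urea carbon C3, with N8 and its methyl group beyond it. C6 carries the amide carbon C1, whose nitrogen holds a methyl group and a benzyl arm with trifluoromethyl groups on its aryl ring. C4 carries an aryl ring through C5, with a methyl group beside that junction and a fluorine across the ring. What happens here is a piperidine ring passing out of its chair. C1 on C6 is equatorial and C5 on C4 is equatorial in the starting chair. The neural network potential OrbMol v2 yielded both geometries and energies.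

The forecaster began at N7, reasoning that its tie to the urea carbonyl C3 held it nearly planar and left the ring softer there than a saturated carbon ring. It judged that torsions about N7-C2 and N7-C9 cost little, and that a half-chair-like top could place much of its strain at those bonds, trimming the barrier a little below that of the plain carbon ring. Against this it set the C4-C6 bond, where C1 and C5 began gauche and, it mistakenly thought, were pressed together as the ring torsion moved toward eclipsing; being trans and both equatorial, they would in fact move apart. The methyl group ortho on the aryl ring, it thought, added to that supposed crowding by restricting how freely the ring could turn, and rotation of the amide and aryl, with perhaps some stacking contact, offered only partial relief. It treated the benzyl arm and the methyl urea as spectators, allowing a small extra cost at C2 and C9 for keeping the urea in conjugation while the ring moved. Weighing these pushes against each other, it settled on a barrier just under that of the parent ring.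

Now we write up what the calculation returns. The potential stands in for ωB97M-V in def2-TZVPD. From the chair the ring moves to a twist-boat. Barriers start from the starting form, as gas-phase electronic energy. Along the path we read off a climb of 6.8 kcal/mol to the saddle point. The path was followed from a single starting conformer. For the barrier the guess was 10.5 kcal/mol, 3.7 kcal/mol too high. The end minus the start is 0.8 kcal/mol, too little to call one the lower. We turn last to the ring's geometry. The total pucker of the ring reads 0.57 Å at the top, against 0.57 Å in the chair and 0.74 Å in the twist-boat. At the top the departure from flat about C3-N7 comes to about 5°. The step stops before the other chair, which was left out.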